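`FC(F)(F)[C:1]1=[CH:8][C@@H:3](C2CC2)[O:9]1>>FC(F)(F)[C:1](/[CH:8]=[CH:3]/C1CC1)=[O:9]`

`CC(=O)c1ccc([C@H:3]2[CH:8]=[C:1](C(F)(F)F)[O:9]2)cc1>>CC(=O)c1ccc(/[CH:3]=[CH:8]/[C:1](C(F)(F)F)=[O:9])cc1`

The two reactions drawn here belong to one class: read from left to right, each is a four-electron ring opening of a 2H-oxete.

The one change between the two structures is the group on C3: a cyclopropyl ring in the cyclopropyl member, a 4-acetylphenyl ring in the 4-acetylphenyl member. Each reactant is a four-membered ring of three carbons and one oxygen, with one carbon-carbon double bond in the ring. In both members, C1 carries the trifluoromethyl group and is bonded to O9 and doubly to C8. C8 carries one hydrogen and is bonded to C3, and C3 carries one hydrogen and the varied group and is bonded to O9. In the 4-acetylphenyl member, the acetyl group stands para to the ring carbon attached to C3.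

In both members O9-C3 breaks and the ring opens. No bond forms between atoms that are unbonded in the reactant. C1-C8 drops to a single bond, C8-C3 rises to a double bond, and O9-C1 rises to a double bond. The varied group is thus attached directly to a reacting atom, C3, the carbon that loses its bond to O9. Each product is an open-chain trifluoromethyl ketone, with C1 as the carbonyl carbon and with C8 and C3 as the two carbons of a trans alkene. The alkene end C3 bears the cyclopropyl ring in the cyclopropyl member and the 4-acetylphenyl ring in the 4-acetylphenyl member.

Each structure is the one optimised at B3LYP-D3(BJ)/def2-SVP, whatever the level of its energy; the two barriers have the same kind of zero: the reactant at its lowest located minimum; the barriers are given in electronic energy, in the gas phase; no lower barrier is named where the two lie within 1.0 kcal/mol.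

The cyclopropyl member's barrier stands at 17.9 kcal/mol and the 4-acetylphenyl member's at 16.4 kcal/mol at B3LYP/def2-SVP, a gap of 1.5 kcal/mol with the 4-acetylphenyl member as the lower.

The cyclopropyl member comes to a barrier of 17.5 kcal/mol at B3LYP-D3(BJ)/def2-SVP, the 4-acetylphenyl member to one of 16.3 kcal/mol; between the two lies a gap of 1.2 kcal/mol, the 4-acetylphenyl member being the lower.

The barriers move by -0.4 kcal/mol for the cyclopropyl member and by -0.1 kcal/mol for the 4-acetylphenyl member between B3LYP/def2-SVP and B3LYP-D3(BJ)/def2-SVP; the 4-acetylphenyl member's barrier less the cyclopropyl member's makes a gap of -1.5 kcal/mol before the change and of -1.2 kcal/mol after, a move of 0.3 kcal/mol.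

Across 368 counted pairs of 264 reactions in this class, by size, the median move is 0.5 kcal/mol for a barrier and 0.2 kcal/mol for a gap, and eight gaps of ten move by 0.4 kcal/mol or less; counted over the 294 pairs whose gap is called at B3LYP/def2-SVP: the same order at B3LYP-D3(BJ)/def2-SVP in 290, the other order in none, too close to call in 4; the count takes in this pair too.

For a further pair of this class, the gap at B3LYP-D3(BJ)/def2-SVP is estimated as the gap at B3LYP/def2-SVP, plus or minus 0.4 kcal/mol in eight cases of ten; a single barrier is another matter: its median move, 0.5 kcal/mol, is at least twice the gap's, 0.2 kcal/mol; how true either level is lies outside these numbers.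

Worked on this pair: a move of 0.3 kcal/mol, within the allowance of 0.4 kcal/mol; the order of the two holds, with the 4-acetylphenyl member the lower at B3LYP/def2-SVP as at B3LYP-D3(BJ)/def2-SVP.

How often such an estimate holds was counted on some computed cases of the class; for further cases it may hold less often.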